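Faced with `O=c1[c:3]([cH:7]c2ccccc2n1Cc1n(c2ccccc2n1)CCCCF)[O:2][C:8]([CH:9]=[CH2:5])(C)C>>c12ccccc1nc(CN1C([C:3](=[O:2])[C@H:7](c3c1cccc3)[CH2:5][CH:9]=[C:8](C)C)=O)n2CCCCF`, the forecaster thought that this ring should sacrifice less stabilisation than a benzene ring would. It reasoned that C3-C7 looked much like an isolated enol ether double bond. In kind, the step is a Claisen rearrangement of an allyl aryl ether. As drawn, C5-C7 forms and C8-O2 breaks. In the product, C3-C7 and C5-C9 are single bonds, while O2-C3 and C9-C8 are double bonds.

What else has to be known before anyone names a barrier? C8 carries two methyl groups. The forecaster reasoned that this tertiary centre would weaken C8-O2. It also reasoned that the centre would stabilise the partial positive charge on the C8-C9-C5 fragment. The forecaster argued that the amide carbonyl next to C3 should help too, since the product would keep a conjugated carbonyl. It expected unsubstituted C5 to approach C7 unhindered. The forecaster concluded that these effects should bring the barrier down.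

And the shape of the saddle point? The forecaster reasoned that the tertiary centre should make the transition state dissociative, with bond breaking ahead of bond making. It expected both C8-O2 and C5-C7 to be long there.

What kind of calculation can test all this? The measure is gas-phase electronic energy, from the starting minimum. Behind energies and geometries stands a neural network potential named OrbMol v2.

A sceptic asks for the energy balance of the step, and the calculation supplies a -5.1 kcal/mol reaction energy, between the path's two minima. How high is the climb? For this step the computed answer is a barrier of 27.4 kcal/mol. The blind guess of 28.0 kcal/mol for the barrier turned out 0.6 kcal/mol too high. A single starting conformer underlies the barrier.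

What do the bonds look like at the top of that climb? A measure of bonding has to be fixed before the question means anything: GFN2-xTB provided the Wiberg bond orders. The two bonds drawn as forming and breaking show C5-C7 with a bond order of 0.30 at the saddle point and C8-O2 with a bond order of 0.28. Around C3, the saddle point has C3-C7 with a bond order of 1.31 and O2-C3 with a bond order of 1.47. Around C9, it has C9-C8 with a bond order of 1.37 and C5-C9 with a bond order of 1.53.

Bond orders are one measure, and distances are another. What has to be known for the breaking bond is its length in both pictures. The optimised reactant has C8-O2 at 1.46 Å at the reactant end, and the saddle point has C8-O2 of length 2.08 Å in the transition state. The guess of 2.25 Å for C8-O2 proved 0.17 Å too long.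

The forming bond needs the same check. The optimised product has C5-C7 measuring 1.55 Å in the path's last minimum, and the saddle point has C5-C7 at 2.25 Å in the transition state. The forecast of 2.45 Å for C5-C7 proved 0.20 Å too long. The potential stands in for ωB97M-V with def2-TZVPD. The energy of the saddle point was lowered by three tenths of a kcal/mol, to match DFT on like steps.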